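The forecaster thought first of how strongly polarized the two molecules would be. The step in question is `COC(=O)[N:6]=[N+:4]=[N-:2].CCO[C:1](C)=[CH2:3]>>CCO[C@@:1]1(C)[N:6](C(=O)OC)[N:4]=[N:2][CH2:3]1`. The step drawn here, read from left to right, is a 1,3-dipolar cycloaddition of an azide to an alkene. Partner A is `COC(=O)[N:6]=[N+:4]=[N-:2]`, which bears N2, N4 and N6, and partner B is `[CH2:3]=[C:1](C)OCC`, which bears C1 and C3.

The drawn product is a five-membered ring. Two bonds form, N6-C1 and N2-C3, while C1-C3 drops to a single bond and N6-N4 drops to a single bond. The ethoxy group and a methyl group stand on C1, and the ester group stands on N6.

The forecaster reasoned that the ethoxy group would donate into the double bond of partner B and make C3 the nucleophilic end. It reasoned that the ester group should lower the empty orbital of partner A and make N2 the electrophilic end. The forecaster expected the main interaction to join the filled orbital of partner B at C3 to the empty orbital of partner A at N2. The forecaster concluded that N2-C3 should be the shorter forming bond at the transition state and that N6-C1 should be noticeably longer. The forecaster judged the two partners electronically well matched. It expected the barrier from the complex to include the cost of distorting partner A and of pyramidalizing the carbons of partner B. The forecaster pictured a central transition state from that barrier, from the energy released on ring closure and from the partly formed bonds.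

The calculation locates a saddle point with a single imaginary frequency of 240i cm-1, and the path has a single stage. The optimised structure has N2-C3 measuring 2.04 Å at the transition state. The forecast of 2.08 Å for N2-C3 was 0.04 Å too long, which counts as a hit. At the opposite end of partner A stands N6-C1 measuring 2.41 Å. As for this distance, the forecast of 2.42 Å for N6-C1 was 0.01 Å too long, which counts as a hit. The finished ring has N2-C3 measuring 1.47 Å at the product end of the path and N6-C1 measuring 1.49 Å.

How far have the bonds changed at the saddle point? Bond orders are Wiberg bond orders in the IAO basis and charges are IAO charges, at B3LYP-D3(BJ)/def2-SVP. The two new bonds carry an N2-C3 bond order of 0.43 at the transition state and an N6-C1 bond order of 0.16. Among the bonds already present in the partners stand a C1-C3 bond order of 1.43, an N6-N4 bond order of 1.30 and an N4-N2 bond order of 2.10. N2-C3 has covered 42% of the way to its product bond order, and N6-C1 has covered 18% of the way to its product bond order. On average the two forming bonds stand at 30% of their change in bond order. Concerning the position of the saddle point on the path, the blind forecast that the transition state would be central does not hold: the saddle point is early. In the motion across the saddle point, N2-C3 makes up 79% of the stretching of the two forming bonds in the imaginary mode, and N6-C1 makes up 21% of the stretching of the two forming bonds in the imaginary mode.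

The frontier orbitals come next. The gap from the HOMO of partner B to the LUMO of partner A at B3LYP-D3(BJ)/def2-SVP, 4.5 eV, is smaller than the gap from the HOMO of partner A to the LUMO of partner B at B3LYP-D3(BJ)/def2-SVP, 9.0 eV. Between the two molecules, partner B has given up 0.28 e of charge at the transition state, and partner A has taken up 0.28 e of charge at the transition state.

What remains is the energy of the step. The level is ωB97M-V/def2-TZVP//B3LYP-D3(BJ)/def2-SVP in the gas phase, the energies are given in electronic energy and a barrier is counted from the complex of the two partners, unless something else is named. The cost of reshaping the two molecules is divided unevenly: the electronic distortion energy of partner B at B3LYP-D3(BJ)/def2-SVP in the gas phase, 11.2 kcal/mol, is smaller than that of partner A, 25.7 kcal/mol. The 25.7 kcal/mol of electronic energy to distort partner A, the 11.2 kcal/mol of electronic energy to distort partner B and the electronic interaction energy of -26.7 kcal/mol between them add up to the barrier of 10.2 kcal/mol in electronic energy above the separated molecules at B3LYP-D3(BJ)/def2-SVP in the gas phase. For the step as a whole, the calculation finds a -26.9 kcal/mol reaction energy between the minima at the two ends of the path, in electronic energy at ωB97M-V/def2-TZVP//B3LYP-D3(BJ)/def2-SVP in the gas phase. The climb to the saddle point comes out as a barrier that comes to 19.8 kcal/mol above the complex of the two partners, in electronic energy at ωB97M-V/def2-TZVP//B3LYP-D3(BJ)/def2-SVP in the gas phase. The blind forecast of 16.0 kcal/mol for the barrier in electronic energy above the complex of the two partners at ωB97M-V/def2-TZVP//B3LYP-D3(BJ)/def2-SVP in the gas phase was 3.8 kcal/mol too low.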